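Look first at what sits around the reacting atoms in `C/[C:2](C[CH2:4][CH:1]=O)=[N:9]/N`. C1 is an aldehyde carbon: it carries a carbonyl oxygen and a hydrogen, and it is bonded to the methylene carbon C4. One further methylene group links C4 to C2. C2 carries a methyl group and a double bond to N9, and N9 carries a terminal amino group.

Now set the product `C[C:2]1([N:9](N)[CH:1]=O)C[CH2:4]1` beside it. Which bonds have changed? C4-C1 breaks. C1-N9 forms, which puts the formyl group on nitrogen. C4-C2 forms, and a three-membered carbon ring closes with it. C2-N9 drops to a single bond. The four reacting atoms C4, C1, N9 and C2 make up a ring of four at the saddle point.

What would you say from the drawings alone? A forecaster who saw only the structures did just that. The forecaster reasoned that the amino group would make N9 a better nucleophile. It reasoned that the carbonyl oxygen could take up charge as C4-C1 loosens. The forecaster pictured C1 as acyl-like toward N9, and it pictured C4 as carrying some carbanion character that C2 would trap. In the forecaster's view these groups would help only a little. It expected the cleavage of a carbon-carbon single bond, the building of a small ring and the tight bridging of C4 to cost a great deal, so the barrier should exceed that of an ordinary pericyclic step. The forecaster thought that cleavage would be further along than ring closure at the saddle point, so it expected the forming C4-C2 to be the longer of the two bonds at C4.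

How long are the bonds at the saddle point? The calculation gives C4-C2 at 1.99 Å and C1-N9 at 1.78 Å and C4-C1 at 2.13 Å at the transition state. On the breaking bond: the forecast of 2.10 Å for C4-C1 is 0.03 Å shorter than the calculated value and counts as a hit. On the ring-closing bond: the forecast of 2.20 Å for C4-C2 is 0.21 Å longer than the calculated value. The guess that C4-C2 would be the longer of the two bonds at C4 does not hold: it is the shorter.

How far has each bond come? A word on terms: by bond order is meant the Wiberg bond order in the IAO basis, by charge the IAO charge, at B3LYP-D3(BJ)/def2-SVP on the data set's geometries. On the three bonds, the calculation finds that C4-C1 has made 60% of its change in bond order at the transition state, C1-N9 has made 44% of its change in bond order, and C4-C2 has made 31% of its change in bond order. On the two bonds at C4: the blind forecast that C4-C1 would be further along than C4-C2 at the transition state holds: at the transition state, C4-C1 is further along than C4-C2. For the carbon-nitrogen bond of the four-membered ring the calculation gives a bond order of 1.23 for C2-N9 at the transition state. Where does that place the saddle point between the two sides? The calculation finds that the three forming and breaking bonds have made 45% of their change in bond order on average, and this is a central transition state.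

Is there charge on the atoms the forecaster spoke of? The calculation gives a charge of -0.36 e on C4 at the transition state and a charge of 0.27 e on C1.

Now you can ask about energy. The convention: what follows is electronic energy at B3LYP-D3/TZVP in the gas phase wherever nothing else is named, with each barrier counted from the reactant as the data set optimised it on its own. The energies are the RGD1 data set's own, at B3LYP-D3/TZVP; the set assigned the saddle point to this reaction with a trained classifier and reports no path followed from it at a DFT level; bond orders and charges are ours, at B3LYP-D3(BJ)/def2-SVP on the data set's geometries. How high is the climb? The calculation gives a barrier of 75.8 kcal/mol in electronic energy at B3LYP-D3/TZVP in the gas phase (above the reactant as the data set optimised it on its own). On that height: the blind forecast of 62.0 kcal/mol for the barrier in electronic energy at B3LYP-D3/TZVP in the gas phase (above the reactant as the data set optimised it on its own) lies 13.8 kcal/mol under the calculated value. How do the two sides compare? The calculation gives a reaction energy of 5.6 kcal/mol in electronic energy at B3LYP-D3/TZVP in the gas phase (between the molecules of the two sides, each as the data set optimised it on its own). For the way back it gives a reverse barrier of 70.1 kcal/mol in electronic energy at B3LYP-D3/TZVP in the gas phase (above the product as the data set optimised it on its own).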